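On seeing the structures, the eye goes to a nitrogen double-bonded to sulfur, with a tert-butyl group on that same sulfur: `C[S@@:1](=[N:4]C(=O)C#N)[C:5](C)(C)[CH3:8]>>C[S:1][NH:4]C(=O)C#N.C[C:5](C)=[CH2:8]`. As drawn, from left to right, this step is a syn elimination of a sulfilimine over five centres, the nitrogen taking the beta hydrogen, giving an alkene and a sulfenamide.

S1 carries a methyl group, N4 and the tert-butyl group, which is joined through C5. N4 in turn carries a carbonyl group that bears a cyano group. C8 is one of the methyl carbons of the tert-butyl group, and H8 sits on it. On the right-hand side S1 keeps its methyl group and has a single bond to N4, N4 holds the former H8, and C5 and C8 leave as an alkene. H8-C8 breaks, H8-N4 forms, C5-S1 breaks and C8-C5 rises to a double bond.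

The forecaster pictured N4 reaching back over S1 to pluck H8 from C8. C5-S1 should cleave in the same motion. The forecaster reasoned that the tert-butyl group would help, since a tertiary C5 could take on partial positive character as C5-S1 loosened. The forecaster argued that the acyl cyano group on N4 would pull electron density off the nitrogen, which would make it a weaker internal base and raise the barrier. The forecaster judged the barrier from the balance of these two effects. H8 should sit roughly midway between C8 and N4. The forecaster reasoned that H8-N4 would be a touch longer than H8-C8 because the weakly basic nitrogen would engage the hydrogen late. The forecaster concluded that the transition state would be central, since H8 would be shared nearly evenly and C5-S1 would be well along in breaking.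

Now to the computed structures, starting with the motion at the saddle point. The calculation locates a saddle point with a single imaginary frequency of 538i cm-1, and the path runs in one stage. Of the stretching of the three forming and breaking bonds in the imaginary mode, H8-N4 makes up 61%, and of the stretching of the three forming and breaking bonds in the imaginary mode, C5-S1 makes up 4%. The saddle point also has an angle H8-C8-C5-S1 of -7° at the transition state.

On the carbon side of the moving hydrogen, the two points to compare are H8-C8 measuring 1.10 Å at the reactant end of the path and H8-C8 measuring 1.25 Å at the transition state. The forecast of 1.33 Å for H8-C8 came out 0.08 Å too long, which counts as a hit. On the nitrogen side, the path ends with H8-N4 measuring 1.03 Å at the product end of the path, and the saddle point has H8-N4 measuring 1.47 Å at the transition state. The forecast of 1.38 Å for H8-N4 came out 0.09 Å too short, which counts as a hit. For the carbon-sulfur bond, the same comparison sets C5-S1 measuring 1.88 Å at the reactant end of the path beside C5-S1 measuring 2.58 Å at the transition state.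

How far has each bond come? By bond order is meant the Wiberg bond order in the IAO basis, by charge the IAO charge, at B3LYP-D3(BJ)/def2-SVP. The optimised saddle point has H8-N4 with a bond order of 0.32 at the transition state, H8-C8 with a bond order of 0.57 and C5-S1 with a bond order of 0.34. The carbon-carbon bond of the alkene stands with C8-C5 with a bond order of 1.31. H8-N4 has made 37% of its change in bond order, and H8-C8 has made 40% of its change in bond order. C5-S1 has made 62% of its change in bond order. At the transition state, H8-C8 and H8-N4 are about equally far along, and C5-S1 is further along than H8-C8 at the transition state. The three forming and breaking bonds have made 46% of their change in bond order on average at the transition state. The blind forecast that the transition state would be central holds: this is a central transition state.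

That leaves the height of the climb. Energies are given in free energy (harmonic, 1 atm) at ωB97M-V/def2-TZVP//B3LYP-D3(BJ)/def2-SVP in the gas phase and a barrier is counted from the reactant at its lowest located minimum, unless something else is named. The whole step comes to a reaction energy of -9.6 kcal/mol at ωB97M-V/def2-TZVP//B3LYP-D3(BJ)/def2-SVP in the gas phase, in free energy (harmonic, 1 atm), between the separate, relaxed molecules of the two sides. Level after level on the same structures (the saddle point and the minima on both sides, from B3LYP-D3(BJ)/def2-SVP), the barrier in free energy (harmonic, 1 atm) above the reactant at its lowest located minimum in the gas phase reads 17.1 kcal/mol at B3LYP-D3(BJ)/def2-SVP, 19.5 kcal/mol at B3LYP/6-31G(d), 25.4 kcal/mol at M06-2X/6-311+G(d,p), 27.2 kcal/mol at ωB97X-D/def2-TZVP and 29.1 kcal/mol at ωB97M-V/def2-TZVP. The blind forecast of 27.5 kcal/mol for the barrier in free energy (harmonic, 1 atm) above the reactant at its lowest located minimum at ωB97M-V/def2-TZVP//B3LYP-D3(BJ)/def2-SVP in the gas phase came out 1.6 kcal/mol too low, which counts as a hit.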